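At the reactant end of the path the two partners stand as drawn: `FC(F)(F)c1cccc[n:7]1.CC[S@+:3](C)[CH3:2]>>FC(F)(F)c1cccc[n+:7]1[CH3:2].CC[S:3]C`. As drawn, from left to right, this step is a bimolecular transfer of an alkyl group from an onium salt to an azine. I read the left side of the arrow one partner at a time. The first partner is a six-membered ring with one nitrogen in it, N7, and a trifluoromethyl group on the ring carbon next to that nitrogen. N7 carries no charge on this side. The second partner is a cation with its formal positive charge on sulfur, S3. Three carbon groups hang on S3: an ethyl group and two methyl groups. One of those methyl groups carries the label, and its carbon is C2.

Now the right side of the arrow. C2 sits on N7, the ring nitrogen carries the formal positive charge, and S3 is neutral, holding its ethyl group and the other methyl group. The total charge is the same on both sides of the arrow, a single positive charge. The ring and the trifluoromethyl group are drawn the same on both sides. The changes come to two bonds: N7-C2 forms and C2-S3 breaks.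

Anyone planning to make the salt on the right wants two things from this path: where its top lies and how high that top is. For the energies, barriers are counted from the complex of the two partners; unless something else is named they are given in electronic energy, in a conductor-like polarizable continuum model of acetonitrile, at B3LYP-D3(BJ)/ma-def2-SVP (with p functions on hydrogen); the geometries were optimised in that medium too. For the bonds, charges are IAO charges and bond orders are Wiberg bond orders in the IAO basis.

Take C2 and its distances to N7 and to S3: at 27% of the stretch of the path in which the bonds change the electronic energy at B3LYP-D3(BJ)/ma-def2-SVP (with p functions on hydrogen) in a conductor-like polarizable continuum model of acetonitrile is 18.2 kcal/mol above the complex of the two partners, with N7-C2 at 2.26 Å (bond order 0.17), C2-S3 at 2.15 Å (0.74).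

Where does the transition state lie? The transition state comes at 51% of the stretch of the path in which the bonds change. And by the bond orders of N7-C2 and C2-S3, where does it lie? The two forming and breaking bonds have made 49% of their change in bond order at the transition state, on average: by that measure (under 40% early, over 60% late) it is central; where it lies on the way, in per cent of the stretch, is another measure. The path runs in one stage.

How high is the barrier for taking C2 from S3 over to N7? The calculation puts it at a barrier of 23.9 kcal/mol in electronic energy above the complex of the two partners at B3LYP-D3(BJ)/ma-def2-SVP (with p functions on hydrogen) in a conductor-like polarizable continuum model of acetonitrile. Beside it stands a barrier of 30.3 kcal/mol in electronic energy above the complex of the two partners at ωB97M-V/def2-TZVP//B3LYP-D3(BJ)/ma-def2-SVP (with p functions on hydrogen) in a conductor-like polarizable continuum model of acetonitrile.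

On the far side of the transition state, look again at N7-C2 and C2-S3: at 75% of the stretch of the path in which the bonds change the electronic energy at B3LYP-D3(BJ)/ma-def2-SVP (with p functions on hydrogen) in a conductor-like polarizable continuum model of acetonitrile is 17.4 kcal/mol above the complex of the two partners, with N7-C2 at 1.79 Å (bond order 0.70), C2-S3 at 2.62 Å (0.17). At 75% of that stretch the path is not yet at its end: the energy there lies 18.3 kcal/mol above the minimum at the product end of the path. The calculation finds a reaction energy in electronic energy between the minima at the two ends of the path at B3LYP-D3(BJ)/ma-def2-SVP (with p functions on hydrogen) in a conductor-like polarizable continuum model of acetonitrile that comes to -0.9 kcal/mol. On the same geometries ωB97M-V/def2-TZVP gives this step a reaction energy of +3.2 kcal/mol. Whether the step is uphill or downhill therefore depends on the level.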